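Take the bonds in this reaction as drawn: `O[C:5](O)=[O:6].C[C:3](C)=[C:7](C)C>>C[C:3]1(C)[C:5](O)(O)[O:6][C:7]1(C)C`. C3-C5 forms and C7-O6 forms, C7-C3 drops to a single bond, and C5-O6 drops to a single bond. On the left, C5 carries two hydroxyl groups and a double bond to O6, and C3 and C7 each carry two methyl groups. On the right, C3, C5, O6 and C7 make a four-membered ring, with both hydroxyl groups still on C5. Nothing on the drawing loses a substituent, and no hydrogen moves.

At the saddle point the reacting atoms form a ring of four atoms, C3, C5, O6 and C7. That saddle point and the minima on both sides were optimised at B3LYP-D3(BJ)/def2-SVP in the gas phase. Every other level here is a single point on those same structures, with nothing reoptimised. For a chemist reading the result, two questions are open. How high is the barrier at the level that produced the structures? And how far does that number differ at the other two levels?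

What follows is electronic energy at B3LYP-D3(BJ)/def2-SVP in the gas phase wherever nothing else is named, with each barrier counted from the separated molecules. The calculation gives this step a 52.1 kcal/mol barrier in electronic energy above the separated molecules at B3LYP-D3(BJ)/def2-SVP in the gas phase.

The next level in line keeps the same basis set, and the single point on those structures comes out as a 60.2 kcal/mol barrier in electronic energy above the separated molecules at B3LYP/def2-SVP//B3LYP-D3(BJ)/def2-SVP in the gas phase. Going from B3LYP-D3(BJ)/def2-SVP to B3LYP/def2-SVP//B3LYP-D3(BJ)/def2-SVP, in electronic energy in the gas phase, raises the barrier, counted from the separated molecules, by 8.1 kcal/mol.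

The last level in line has a different functional and a different basis set, and its single point comes out as a 52.8 kcal/mol barrier in electronic energy above the separated molecules at ωB97M-V/def2-TZVP//B3LYP-D3(BJ)/def2-SVP in the gas phase. Going from B3LYP-D3(BJ)/def2-SVP to ωB97M-V/def2-TZVP//B3LYP-D3(BJ)/def2-SVP, in electronic energy in the gas phase, moves the barrier, counted from the separated molecules, by 0.6 kcal/mol, which counts as about the same.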